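Note to self: the bonds to make and break, read off `C[C:1]#[N+:4][CH-:5]/[C:9](C)=[C:8](/c1cccc(Cl)c1)[CH3:7]>>C/[CH:1]=[N:4]/[CH:5]=[C:9](/C)[C:8](c1cccc(Cl)c1)=[CH2:7]`, are H7-C1, which forms, and H7-C7, which breaks. As drawn, from left to right, this step is a [1,6] shift of hydrogen from a methyl group, cis to the dipole on the far carbon of the vinyl group, to the nitrile carbon of a C-vinyl nitrile ylide, giving a 2-azatriene. The reactant is neutral overall and carries two formal charges as drawn, plus on N4 and minus on C5. C1 is the nitrile carbon, with a methyl group on one side and a triple bond to the nitrogen on the other. C5 bears one hydrogen and links N4 to C9. C9 bears a methyl group and has a double bond to C8. C8 bears the meta-chlorophenyl group and also C7, a methyl carbon with three hydrogens, H7 among them. The atoms C7, C8, C9, C5, N4 and C1 make up an open chain of six, with the two ends of the hydrogen shift at its termini. H7 passes from C7 to C1. In the product, C1 bears the former H7 and its methyl group and has a double bond to the nitrogen. C7-C8 rises to a double bond, and C7 becomes a methylene end with two hydrogens. C8-C9 drops to a single bond. C9-C5 rises to a double bond. N4 and C5 carry no formal charge in the product. All barriers rest on electronic energies from B3LYP-D3(BJ)/def2-SVP; barriers are heights above the reactant at its lowest located minimum; the geometries are those optimised in the gas phase, and a solvent model enters by single-point energies on them. For this step a barrier of 12.2 kcal/mol in a conductor-like polarizable continuum model of acetonitrile stands beside one of 12.9 kcal/mol in the SMD (solvation model based on density) continuum model of acetonitrile; that makes a shift of +0.7 kcal/mol. In the class as counted, 166 steps, the barrier shifts by a median of +0.6 kcal/mol, in eight of ten steps by +0.5 kcal/mol to +0.8 kcal/mol; this step, itself counted, lies within that span. If a further step of this class is in question, the barrier in the SMD model of acetonitrile is estimated as the one in the conductor-like model of acetonitrile plus 0.6 kcal/mol; the margin that goes with the estimate is 0.2 kcal/mol, the span's greatest distance from the median; the margin is on the shift alone, not on how true either model is. Worked through for this step, 12.2 kcal/mol plus 0.6 kcal/mol equals 12.8 kcal/mol, while the SMD model of acetonitrile gives 12.9 kcal/mol, a distance of 0.1 kcal/mol, inside the margin; the barrier in the conductor-like model of acetonitrile, left as it is, lies 0.7 kcal/mol from the value computed in the SMD model of acetonitrile.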